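The reactant `O[C@H:6]([CH3:8])[C@@H:3]1[O:1][CH2:9]1` is a three-membered ring ether made of C3, O1 and C9. The ring carbon C3 carries, outside the ring, the carbinol carbon C6, and C6 in turn bears a hydroxyl group and the methyl carbon C8. C9 is a methylene carbon bonded only to C3 and O1 among the heavy atoms. The products are the enol `O/[CH:6]=[CH:3]/[CH3:8]` and formaldehyde `[O:1]=[CH2:9]`. Comparing the two sides shows what the step has to do. C3-O1 breaks and C3-C9 breaks, which sets the fragment of O1 and C9 free. C8-C6 breaks and C8-C3 forms, which moves the methyl group from the carbinol carbon to its neighbour. C6-C3 rises to a double bond, and C9-O1 rises to a double bond.

From the structures alone, the forecaster reasoned that the opening of the ring would come ahead of the methyl shift. It reasoned that cutting both ring bonds at C3 should be costly, since the gain from the new carbonyl group would arrive only as the fragment departs. The forecaster pictured a carbene-like C3 left behind, and it thought that a methyl shift onto such a centre would cost almost nothing. The forecaster therefore expected C3-O1 to change ahead of C8-C3, with the shift as a second stage beyond the saddle point. The forecaster argued that the heavy reorganisation should put the transition state late on the path. It concluded that the barrier should lie above those of ordinary pericyclic reactions.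

Following the path needs two conventions. On the energies: barriers are counted from the minimum at the reactant end of the path; unless something else is named they are given in electronic energy, in the gas phase, at B3LYP-D3(BJ)/def2-SVP. On the electronic descriptors: the bond orders are of Wiberg's kind, in the IAO basis and the charges are IAO charges.

The place to look at the reactant end is the pair of ring bonds at C3 and the position of the methyl carbon between C6 and C3: at 2% of the stretch of the path in which the bonds change the electronic energy at B3LYP-D3(BJ)/def2-SVP in the gas phase is 26.6 kcal/mol above the minimum at the reactant end of the path, with C8-C3 at 2.25 Å (bond order 0.04), C8-C6 at 1.65 Å (0.92), C3-C9 at 1.45 Å (1.00), C3-O1 at 1.67 Å (0.81).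

The next thing to ask is how high the path goes. At its top the calculation finds a barrier of 73.1 kcal/mol in electronic energy above the minimum at the reactant end of the path at B3LYP-D3(BJ)/def2-SVP in the gas phase. A single-point refinement on the same geometry gives a barrier of 74.7 kcal/mol in electronic energy above the minimum at the reactant end of the path at ωB97M-V/def2-TZVP//B3LYP-D3(BJ)/def2-SVP in the gas phase. As to the height, the blind forecast of 65.0 kcal/mol for the barrier in electronic energy above the minimum at the reactant end of the path at B3LYP-D3(BJ)/def2-SVP in the gas phase came out 8.1 kcal/mol too low.

Where on the path does this top lie? In terms of the bond changes, the transition state lies at 34% of the stretch of the path in which the bonds change. The blind forecast that the transition state would be late does not hold: judged by how far the bond changes have come, the transition state is central.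

Do the four bonds change as one group? For the two ring bonds the answer is definite: along the path C3-C9 lags behind C3-O1. The methyl shift can be set against the same ring bond, and along the path C3-C9 lags behind C8-C3. For the ring bond to oxygen and the new bond to the methyl carbon, the blind forecast that C3-O1 would change before C8-C3 along the path stays open: the calculation does not settle it. On the profile as a whole, the forecast that the path would run in two stages does not hold: the path runs in one stage.

What remains is the product end, where the attention goes to the distance between C3 and the departing formaldehyde and to the methyl group in its new place: at 98% of the stretch of the path in which the bonds change the electronic energy at B3LYP-D3(BJ)/def2-SVP in the gas phase is 21.8 kcal/mol above the minimum at the reactant end of the path, with C8-C3 at 1.50 Å (bond order 1.02), C8-C6 at 2.41 Å (0.02), C3-C9 at 2.27 Å (0.16), C3-O1 at 2.82 Å (0.03).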